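Read as drawn, `C=CC[N+:7](=[CH2:6])[O-:5].COC(=O)[CH:4]=[CH2:3]>>C=CC[N:7]1[CH2:6][C@H:4](C(=O)OC)[CH2:3][O:5]1` has an allyl group on N7 of one molecule and a methyl ester group on C4 of the other. The step drawn here, read from left to right, is a 1,3-dipolar cycloaddition of a nitrone to an alkene.

The nitrone `C=CC[N+:7](=[CH2:6])[O-:5]` carries a formal positive charge on N7 and a formal negative charge on O5, and O5 is bonded to N7 alone. N7 is joined by a double bond to C6, a methylene end with two hydrogens and no other group, and by a single bond to the allyl group, whose own carbon-carbon double bond carries no label and is drawn unchanged on both sides of the reaction. The atoms of this molecule that take part are thus the chain O5, N7, C6. The alkene `[CH2:3]=[CH:4]C(=O)OC` has two distinct ends: C3 is a methylene end with two hydrogens, and C4 holds one hydrogen and the carbonyl carbon of the ester group.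

Two bonds form. C6-C4 joins the nitrone's carbon to the alkene carbon that bears the ester group, and O5-C3 joins the nitrone's oxygen to the methylene end of the alkene. C6-N7 drops to a single bond, and C4-C3 drops to a single bond. N7-O5 is drawn as a single bond on both sides, and the formal charges on N7 and O5 are gone from the product.

What is new in `C=CC[N:7]1[CH2:6][C@H:4](C(=O)OC)[CH2:3][O:5]1` is a five-membered ring of O5, N7, C6, C4 and C3, with the allyl group on N7 and the ester group on C4, a carbon drawn with a defined configuration.

Counted from the complex of the two partners: electronic energies, gas phase, geometries from B3LYP-D3(BJ)/def2-SVP throughout. From the separated molecules this step's barrier at B3LYP-D3(BJ)/def2-SVP reads -1.3 kcal/mol: the minus sign means that the saddle point lies below them; they first bind to a complex 10.9 kcal/mol below them, and from that complex the barriers here are counted. The depth of the complex is no sharp number here: in a double-zeta basis close partners borrow each other's basis functions, and that lowers both the complex and the transition state by a few kcal/mol against the separated molecules. At B3LYP-D3(BJ)/def2-SVP this step's barrier is 9.6 kcal/mol, at ωB97M-V/def2-TZVP 11.7 kcal/mol: a move by +2.1 kcal/mol. Of its class 386 steps are computed alike: for them that move has a median of +2.8 kcal/mol, and eight of ten lie between +1.4 kcal/mol and +4.1 kcal/mol: this step lies inside that span. Add the class's median to a barrier at B3LYP-D3(BJ)/def2-SVP: in eight of ten or more of these steps the sum lay within 1.4 kcal/mol of the barrier at ωB97M-V/def2-TZVP; on a next step of the class allow for as much. For this step the sum is 12.4 kcal/mol and the barrier at ωB97M-V/def2-TZVP 11.7 kcal/mol: 0.7 kcal/mol apart, within the allowance; taken as it is, the barrier at B3LYP-D3(BJ)/def2-SVP misses that at ωB97M-V/def2-TZVP by 2.1 kcal/mol; this step is one of the 386 steps counted.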